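Start with the groups beside the reacting atoms in `O=c1o[cH:5][cH:4][cH:6][cH:3]1.C[N:1](C)/[CH:9]=[CH:8]/C=O>>C[N:1](C)[C@H:9]1[C@H:5]2OC(=O)[C@H:3]([CH:6]=[CH:4]2)[C@@H:8]1C=O`. As drawn, from left to right, this step is a Diels-Alder reaction of a 2-pyrone with an alkene. In the pyrone, a six-membered ring, C3 stands next to the carbonyl carbon of the ring, and C5 is bonded to the ring oxygen, the two ends of the ester group. Between them lie C6 and C4, each bearing one hydrogen. The alkene has two carbons with one hydrogen each: C9 carries the dimethylamino group through N1, C8 carries a formyl group, and the two groups are drawn trans across C8-C9. Two bonds form, C3-C8 and C5-C9. C8-C9, C3-C6 and C4-C5 each drop to a single bond, and C6-C4 rises to a double bond. New in the product is a six-membered carbon ring through C3, C6, C4, C5, C9 and C8, bridged from C3 to C5 by the ester group. C3, C5, C8 and C9 each now bear one hydrogen and four single bonds. On geometries from B3LYP-D3(BJ)/def2-SVP throughout: electronic energies in the gas phase, with barriers from the separated molecules. At B3LYP-D3(BJ)/def2-SVP this step's barrier is 22.8 kcal/mol, at ωB97M-V/def2-TZVP 25.8 kcal/mol: a move by +3.0 kcal/mol. Its class, 180 steps computed alike, has a median of +4.7 kcal/mol for that change, with eight of ten from +3.9 kcal/mol to +6.2 kcal/mol: this step lies under the lower end of that span. The barrier at B3LYP-D3(BJ)/def2-SVP with the class's median added came within 1.5 kcal/mol of the barrier at ωB97M-V/def2-TZVP in eight of ten or more of these steps: allow for as much on a next step of the class. Taken as it is, this step's barrier at B3LYP-D3(BJ)/def2-SVP misses the one at ωB97M-V/def2-TZVP by 3.0 kcal/mol; the class's median added gives a sum of 27.5 kcal/mol, 1.7 kcal/mol away: outside the allowance. This step is itself among the 180 steps counted.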